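`[CH2:5]=[CH2:8].C[O:3][C:2](C(=O)O)=[CH2:4]`

Let us start with what sits where. On one side of the board we have ethene, whose carbons C5 and C8 carry nothing but two hydrogens each. On the other side is a molecule with a crowd of function on one carbon: C2 bears the methoxy group through O3 and also a carboxylic acid group, while C4, the other end of its double bond, is a methylene end, and H4 is one of its two hydrogens. Here is the reaction as we draw it: `[CH2:5]=[CH2:8].C[O:3][C:2](C(=O)O)=[CH2:4]>>O=C(O)[C:2]#[CH:4].C[O:3][CH2:8][CH3:5]`.

Now we read the changes off that drawing. Two bonds form, C5-H4 and C8-O3. Two bonds break, H4-C4 and O3-C2. C8-C5 drops to a single bond, and C2-C4 is a double bond on the left and a triple bond on the right. All of this belongs to the same step, and at the saddle point the reacting atoms form a ring of six atoms. The saddle point and the minima on both sides are optimised at B3LYP-D3(BJ)/def2-SVP, and every other level here is a single point on those geometries.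

What is open? How high is the barrier for this step, and how far does that number differ from level to level? How large is the reaction energy at each of them?

Our convention comes next: the level is B3LYP-D3(BJ)/def2-SVP in the gas phase and the energies are given in electronic energy, unless something else is named; a barrier is counted from the separated molecules. We take the shifts ahead of any barrier, and we begin with the dispersion term of the geometry's own level: at B3LYP-D3(BJ)/def2-SVP, in electronic energy, the D3(BJ) dispersion term lowers the barrier, counted from the separated molecules, by 5.9 kcal/mol. Now we turn to the single points on the same geometries. In electronic energy in the gas phase, the change from B3LYP-D3(BJ)/def2-SVP to M06-2X/def2-TZVP//B3LYP-D3(BJ)/def2-SVP raises the barrier, counted from the separated molecules, by 6.0 kcal/mol. The last of the levels is a separate single point on those structures. In electronic energy in the gas phase, the change from B3LYP-D3(BJ)/def2-SVP to ωB97M-V/def2-TZVP//B3LYP-D3(BJ)/def2-SVP raises the barrier, counted from the separated molecules, by 4.3 kcal/mol.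

With the shifts on the board, we can write up the barriers themselves, in the same order of levels: in the calculation, the barrier in electronic energy above the separated molecules in the gas phase, always with the saddle point and the minima on both sides as optimised at B3LYP-D3(BJ)/def2-SVP, comes to 79.6 kcal/mol at B3LYP-D3(BJ)/def2-SVP, 85.5 kcal/mol at B3LYP/def2-SVP, 85.6 kcal/mol at M06-2X/def2-TZVP and 83.8 kcal/mol at ωB97M-V/def2-TZVP.

Now the reaction energies, taken in that order too. At the geometry's own level, the two sides of our drawing are separated by a 23.1 kcal/mol reaction energy in electronic energy between the separate, relaxed molecules of the two sides at B3LYP-D3(BJ)/def2-SVP in the gas phase. Next on the board comes a 21.4 kcal/mol reaction energy in electronic energy between the separate, relaxed molecules of the two sides at B3LYP/def2-SVP//B3LYP-D3(BJ)/def2-SVP in the gas phase. The calculation then has a 19.7 kcal/mol reaction energy in electronic energy between the separate, relaxed molecules of the two sides at M06-2X/def2-TZVP//B3LYP-D3(BJ)/def2-SVP in the gas phase. The last entry is a 20.3 kcal/mol reaction energy in electronic energy between the separate, relaxed molecules of the two sides at ωB97M-V/def2-TZVP//B3LYP-D3(BJ)/def2-SVP in the gas phase.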